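`C[S-:3].C[CH:7](C)[N+:6](C)(C)C`

We have two bonds to think about on this board: S3-C7 has to form and C7-N6 has to break. Here is the reaction as we draw it: `C[S-:3].C[CH:7](C)[N+:6](C)(C)C>>C[S:3][CH:7](C)C.C[N:6](C)C`. The step drawn here, read from left to right, is a bimolecular nucleophilic substitution at an onium salt by an anion. Let us take the left-hand side slowly. In `C[S-:3]`, S3 carries one methyl group and the formal negative charge. In `C[CH:7](C)[N+:6](C)(C)C`, the formal positive charge stands on N6, and N6 holds three methyl groups and C7. C7 holds two methyl groups and one hydrogen besides N6. Now the right-hand side. In `C[S:3][CH:7](C)C`, S3 holds its methyl group and C7, and C7 keeps its two methyl groups and its hydrogen. In `C[N:6](C)C`, N6 holds its three methyl groups. Neither product carries a formal charge, so the two charges of the left-hand side have cancelled across the arrow. C7 is the one atom common to both changing bonds, and that is the atom we keep our eye on.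

We need two conventions on the board before any numbers go up. What follows is electronic energy at B3LYP-D3(BJ)/ma-def2-SVP (with p functions on hydrogen) in a conductor-like polarizable continuum model of acetonitrile, with each barrier counted from the complex of the two partners, wherever nothing else is named; the geometries were optimised in that medium too. For the bonds, the charges are IAO charges and the bond orders are of Wiberg's kind, in the IAO basis. The path runs in one stage.

We look at C7 and its two neighbours, S3 and N6. 3% of the way along the stretch of the path in which the bonds change, the electronic energy at B3LYP-D3(BJ)/ma-def2-SVP (with p functions on hydrogen) in a conductor-like polarizable continuum model of acetonitrile lies 12.7 kcal/mol above the complex of the two partners; S3-C7 measures 3.05 Å (bond order 0.04), C7-N6 measures 1.73 Å (0.78).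

Where does the transition state lie in that stretch? The transition state comes at 44% of the stretch of the path in which the bonds change. How high does it stand? The calculation finds a 25.9 kcal/mol barrier at B3LYP-D3(BJ)/ma-def2-SVP (with p functions on hydrogen) in a conductor-like polarizable continuum model of acetonitrile, in electronic energy, above the complex of the two partners. Right beside it we write a 31.0 kcal/mol barrier at ωB97M-V/def2-TZVP//B3LYP-D3(BJ)/ma-def2-SVP (with p functions on hydrogen) in a conductor-like polarizable continuum model of acetonitrile, in electronic energy, above the complex of the two partners. How far have S3-C7 and C7-N6 changed at that saddle point, counted by bond order? The two forming and breaking bonds have made 47% of their change in bond order at the transition state, on average: by that measure (under 40% early, over 60% late) it is central; where it lies on the way, in per cent of the stretch, is another measure.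

We walk on past the saddle point and read off S3 and N6 again, each measured from C7. 76% of the way along the stretch of the path in which the bonds change, the electronic energy at B3LYP-D3(BJ)/ma-def2-SVP (with p functions on hydrogen) in a conductor-like polarizable continuum model of acetonitrile lies 17.2 kcal/mol above the complex of the two partners; S3-C7 measures 2.34 Å (bond order 0.72), C7-N6 measures 2.52 Å (0.09). At 76% of that stretch the path is not yet at its end: the energy there lies 25.7 kcal/mol above the minimum at the product end of the path. For the step as a whole, the calculation gives a -8.5 kcal/mol reaction energy at B3LYP-D3(BJ)/ma-def2-SVP (with p functions on hydrogen) in a conductor-like polarizable continuum model of acetonitrile, in electronic energy, between the minima at the two ends of the path.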